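How high is the barrier for the saturated ring in this molecule to move, and what shape does that ring reach? Here's the drawing: `Cn1cc2c3c(c[nH]c3c1=O)C[N:5]([CH:8]1[CH2:2][CH2:6][C:1]([F:3])([F:7])[CH2:4][CH2:9]1)c1ccc(CS(C)(=O)=O)cc1-2`. The origin of both geometries and energies is OrbMol v2, a neural network potential. First, the frame. A pyridone with a methyl on its nitrogen is fused to a pyrrole whose nitrogen still holds its hydrogen. The pyridone is also bonded directly to a benzene ring, and that benzene ring carries a methylsulfonylmethyl group. A methylene on the pyrrole runs to N5, and N5 sits on the benzene ring, which closes a further ring through N5.

Now the part I care about. N5 also holds C8, and C8 belongs to the ring C8-C9-C4-C1-C6-C2, with C2 bonded back to C8. C1 sits across the ring from C8 and carries F3 and F7. C9, C4, C6 and C2 are plain methylenes, and C8 keeps its own hydrogen. The motion is a cyclohexane ring leaving its chair. The drawing gives bonds and leaves directions open, and on paper F3 and F7 look alike. Which way does each group point at the start? N5 on C8 is equatorial, F7 on C1 is equatorial and F3 on C1 is axial in the starting chair. The path starts from this chair, which need not be the lower one. What shape does the ring take at the far end of the step? From the chair the ring goes over to a twist-boat. How far does the puckering change along the way? The total pucker of the ring goes from 0.56 Å in the chair to 0.60 Å at the saddle and to 0.77 Å in the twist-boat. Now the energies. The measure is gas-phase electronic energy, from the starting minimum. On the way out, the ring has to cross a barrier of 9.9 kcal/mol. The path was traced from one initial conformer. The second minimum sits 5.1 kcal/mol above the first. The potential was built to copy ωB97M-V in def2-TZVPD. From there the ring faces a return barrier of 4.8 kcal/mol. The step ends short of the other chair, which was not computed.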